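`CC[C@:3]12[N:9]=[N:6][C@H:2]([N:11]=[N:7]1)[C:10](C)=[CH:5]2`

In this bicyclic reactant, the bridgehead C3 carries an ethyl group and the other bridgehead, C2, carries a hydrogen. C3 is also bonded to C5, which bears a hydrogen and is joined by a double bond to C10, and C10 bears a methyl group and is bonded to C2. A third bond from C3 goes to N9, which is joined by a double bond to N6 on C2, and N7 and N11 form a second such bridge between the same two carbons. The reaction as drawn is `CC[C@:3]12[N:9]=[N:6][C@H:2]([N:11]=[N:7]1)[C:10](C)=[CH:5]2>>CC[c:3]1[n:9][n:6][cH:2][c:10](C)[cH:5]1.[N:11]#[N:7]`. The step drawn here, read from left to right, is a retro-Diels-Alder loss of dinitrogen from the bicyclic adduct of an azine and an alkyne.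

Two bonds break, C3-N7 and N11-C2, and the bridge of N7 and N11 leaves as dinitrogen. Left behind is a six-membered ring with two adjacent nitrogens, an ethyl group and a methyl group.

From these structures one would expect a strongly exothermic step, and the transition state should then sit early. The forecaster reasoned that the quaternary C3 would part from its nitrogen more easily than the tertiary C2, because the alkyl group should stabilise incipient positive or radical character there. It reasoned that C3-N7 would therefore loosen first and that N11-C2 would come after, so the path should run in two stages through one saddle point. The forecaster expected the barrier to be lowered by the azo unit that stays in the ring, which should weaken the carbon-nitrogen bonds that must break.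

For the calculated path, what follows is electronic energy at B3LYP-D3(BJ)/def2-SVP in the gas phase, with each barrier counted from the minimum at the reactant end of the path, wherever nothing else is named. Charges are IAO charges and bond orders are Wiberg bond orders in the IAO basis.

Where on the path does the transition state lie? 13% of the stretch of the path in which the bonds change lies before the transition state. The bonds to look at are C3-N7 and N11-C2. 13% of the way along the stretch of the path in which the bonds change, the electronic energy at B3LYP-D3(BJ)/def2-SVP in the gas phase lies 1.0 kcal/mol above the minimum at the reactant end of the path; C3-N7 measures 1.69 Å (bond order 0.70), N11-C2 measures 1.67 Å (0.73).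

The calculation puts the climb at a barrier of 1.9 kcal/mol at ωB97M-V/def2-TZVP//B3LYP-D3(BJ)/def2-SVP in the gas phase, in electronic energy, above the minimum at the reactant end of the path. Beside that figure stands a barrier of 1.0 kcal/mol at B3LYP-D3(BJ)/def2-SVP in the gas phase, in electronic energy, above the minimum at the reactant end of the path. The blind forecast of 22.0 kcal/mol for the barrier in electronic energy above the minimum at the reactant end of the path at B3LYP-D3(BJ)/def2-SVP in the gas phase proved 21.0 kcal/mol too high.

How far have C3-N7 and N11-C2 moved at the saddle point? The blind forecast that the transition state would be early holds: at the transition state the two breaking bonds stand, on average, at 21% of their change in bond order; under 40% counts as early and over 60% as late, so it is early; the per cent of the stretch measures something else, the place on the way. C3-N7 and N11-C2 are about equally far along at the transition state.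

Do the two bonds change one after the other, or together? The blind forecast that C3-N7 would change before N11-C2 along the path does not hold: along the path C3-N7 and N11-C2 change together. C3-N7 is half changed at 32% of the stretch of the path in which the bonds change, and N11-C2 is half changed at 32% of that stretch. The blind forecast that the path would run in two stages does not hold: the path has a single stage.

The same two bonds, C3-N7 and N11-C2, are the ones to read once more at the far side of the stretch. 97% of the way along the stretch of the path in which the bonds change, the electronic energy at B3LYP-D3(BJ)/def2-SVP in the gas phase lies 44.5 kcal/mol below the minimum at the reactant end of the path; C3-N7 measures 2.39 Å (bond order 0.05), N11-C2 measures 2.47 Å (0.05). From the point at 97% of that stretch the energy has 17.5 kcal/mol yet to fall to the minimum at the product end of the path. The whole step comes to a reaction energy of -62.0 kcal/mol at B3LYP-D3(BJ)/def2-SVP in the gas phase, in electronic energy, between the minima at the two ends of the path.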